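`CC(C)(C=O)[C:7]#[CH:6].C[S:1][OH:8]`

Notes to self, one-group comparison. Both reactions use the same partner, `CSO`, and the same reacting end: a terminal alkyne, C6 at the tip and C7 inside, with C7 bonded to a quaternary carbon that carries two methyl groups. The formyl reaction as drawn is `CC(C)(C=O)[C:7]#[CH:6].C[S:1][OH:8]>>CC(C)(C=O)/[CH:7]=[CH:6]/[S@@:1](C)=[O:8]`. The 3-chlorophenyl reaction has the same labels: `CC(C)(c1cccc(Cl)c1)[C:7]#[CH:6].C[S:1][OH:8]>>CC(C)(c1cccc(Cl)c1)/[CH:7]=[CH:6]/[S@:1](C)=[O:8]`. Reading both drawings, two bonds form and one breaks. S1 attaches to C6, H8 leaves O8 and ends up on C7, and O8 stays on S1 in the drawn product.

The only thing swapped is one group on the quaternary carbon: formyl in one reaction, 3-chlorophenyl in the other. That carbon gains and loses no bond itself, but it stands next to C7, a reacting atom. C6 lies beyond C7, on the far side from the group.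

Open questions for later me. Does the swap move the barrier at all? Does anything shift around H8, the hydrogen arriving at the atom next to the changed carbon? Does the new bond at the far end, C6-S1, notice the swap? And where does each step finish?

Conventions, before any energy: unless the sentence names something else, read every energy as electronic energy at ωB97M-V/def2-TZVP on geometries from B3LYP-D3(BJ)/def2-SVP in the gas phase and every barrier as measured from the separated molecules. Now the barrier itself. In the calculation, going from the 3-chlorophenyl member to the formyl member lowers the barrier in electronic energy above the separated molecules at ωB97M-V/def2-TZVP//B3LYP-D3(BJ)/def2-SVP in the gas phase by 1.3 kcal/mol, from 14.7 kcal/mol to 13.4 kcal/mol.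

On to the two transition states, one bond at a time, and one more convention: by bond order is meant the Wiberg bond order in the IAO basis, at B3LYP-D3(BJ)/def2-SVP. The hydrogen comes up next, with C7-H8 forming and O8-H8 breaking. At the transition state of the 3-chlorophenyl member, O8-H8 and C7-H8 are about equally far along, and O8-H8 and C7-H8 are about equally far along at the transition state of the formyl member.

For the actual geometry, the optimised saddle point of the 3-chlorophenyl reaction has lengths of 1.46 Å for C7-H8 and 2.35 Å for C6-S1 and 1.16 Å for O8-H8 at the transition state of the 3-chlorophenyl member. The formyl reaction has lengths of 1.49 Å for C7-H8 and 2.31 Å for C6-S1 and 1.14 Å for O8-H8 at the transition state of the formyl member. Side by side, the two members are about the same in the C7-H8 distance, the O8-H8 distance, the mean share of their change in bond order that the three forming and breaking bonds have made and the synchronicity, all at the transition state.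

Then the far end of the alkyne: what happens at C6-S1? C6-S1 at the transition state of the 3-chlorophenyl member, 2.35 Å, is longer than that bond at the transition state of the formyl member, 2.31 Å.

Where do these saddle points sit along the path? In the calculation, the transition state is early in both members.

And where does each step finish? The reaction energy in electronic energy between the separate, relaxed molecules of the two sides at ωB97M-V/def2-TZVP//B3LYP-D3(BJ)/def2-SVP in the gas phase for the 3-chlorophenyl member, -31.3 kcal/mol, and that for the formyl member, -31.2 kcal/mol, are about the same.

Last check, the two barriers once more from the calculation: the barrier in electronic energy above the separated molecules at B3LYP-D3(BJ)/def2-SVP in the gas phase for the 3-chlorophenyl member, 8.5 kcal/mol, and that for the formyl member, 7.7 kcal/mol, are about the same.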